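At the reactant end nothing has yet changed: the azide `N#CC[N:1]=[N+:4]=[N-:5]` and the diene `C=CC[CH:2]=[CH2:3]` lie side by side as a complex of two separate molecules. The azide carries a cyanomethyl group on N1, and its three nitrogens run N1, N4, N5 in a chain, with a formal positive charge on N4 and a formal negative charge on N5. The hydrocarbon has two terminal double bonds joined through one methylene group. Only one of the two double bonds takes part, that between C2 and C3, where C3 is the methylene end and C2 bears the allyl chain.

What must happen to reach `C=CC[C@@H:2]1[N:5]=[N:4][N:1](CC#N)[CH2:3]1`? N1-C3 forms and N5-C2 forms. C3-C2 drops to a single bond, and so does N1-N4. The product ring holds three nitrogens and two carbons, five atoms as drawn, and the nitrogen bearing the cyanomethyl group sits next to the ring methylene. The second double bond of the hydrocarbon and the cyano group appear unchanged in the drawn product.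

The reacting atoms at the saddle point also form a ring of five atoms. That leaves three things open. Does the path pass through one stage or several? Where on it does the transition state lie? How high is the climb?

Some conventions are needed to follow any of this. For the energies, barriers are counted from the complex of the two partners; unless something else is named they are given in electronic energy, in the gas phase, at B3LYP-D3(BJ)/def2-SVP. For the bonding, charges are IAO charges and bond orders are Wiberg bond orders in the IAO basis.

On the number of stages, the path runs in one stage.

Now to the path itself, beginning near the start of the stretch. The things to look at are the two gaps between the ends of the azide and the two alkene carbons, and what the energy is there. In the calculation, at 3% of the stretch of the path in which the bonds change the electronic energy at B3LYP-D3(BJ)/def2-SVP in the gas phase is 9.2 kcal/mol above the complex of the two partners, with N1-C3 at 2.55 Å (bond order 0.06), N5-C2 at 2.57 Å (0.06).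

Next, watch the same two distances and bond orders at the top of the profile. Where is that top? The computed path shows that the transition state comes at 41% of the stretch of the path in which the bonds change. At this place, at 41% of the stretch of the path in which the bonds change the electronic energy at B3LYP-D3(BJ)/def2-SVP in the gas phase is 17.1 kcal/mol above the complex of the two partners, with N1-C3 at 2.18 Å (bond order 0.32), N5-C2 at 2.17 Å (0.34).

How is such a position to be described? Judged by how far the bond changes have come, the transition state is early.

How do the two new bonds stand relative to the stretch as a whole? For one of them, N1-C3 reaches half of its change at 55% of the stretch of the path in which the bonds change. For the other, N5-C2 reaches half of its change at 53% of that stretch.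

There remains the height of the climb. The path's own top corresponds to a 17.1 kcal/mol barrier in electronic energy above the complex of the two partners at B3LYP-D3(BJ)/def2-SVP in the gas phase. A second treatment on the same geometries yields a 21.5 kcal/mol barrier in electronic energy above the complex of the two partners at ωB97M-V/def2-TZVP//B3LYP-D3(BJ)/def2-SVP in the gas phase.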